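`CO[C:6]1=[CH:7][C:8](=O)[C@H:9]1C(F)(F)F`

A methoxy group sits on C6, a trifluoromethyl group sits on C9, and C8 is the carbonyl carbon, as drawn in `CO[C:6]1=[CH:7][C:8](=O)[C@H:9]1C(F)(F)F>>CO/[C:6]([CH:7]=[C:8]=O)=[CH:9]\C(F)(F)F`. C7 stands between C6 and C8 and bears a hydrogen. The left side is a four-membered ring with a ketone in it, and the right side has no ring at all. Reading across the arrow, C8-C9 breaks. C8-C7 rises to a double bond, C6-C9 rises to a double bond, and C7-C6 drops to a single bond.

As drawn, from left to right, this step is an electrocyclic ring opening of a cyclobutenone to a vinylketene.

The forecaster reasoned that the trifluoromethyl group would turn outward as the ring opened. It thought the methoxy group would do little to the barrier either way. The forecaster expected the barrier to stay close to that of the parent ring. The forecaster judged that the relief of opening the ring would be largely balanced by the instability of a ketene next to a ketone. It concluded that the step should be close to level and slightly uphill.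

Before any numbers, the ground rules: the level is ωB97M-V/def2-TZVP//B3LYP-D3(BJ)/def2-SVP in the gas phase and the energies are given in electronic energy, unless something else is named; a barrier is counted from the reactant at its lowest located minimum. The calculation finds a barrier of 24.7 kcal/mol in electronic energy above the reactant at its lowest located minimum at ωB97M-V/def2-TZVP//B3LYP-D3(BJ)/def2-SVP in the gas phase.

The blind forecast of 28.0 kcal/mol for the barrier in electronic energy above the reactant at its lowest located minimum at ωB97M-V/def2-TZVP//B3LYP-D3(BJ)/def2-SVP in the gas phase lies 3.3 kcal/mol over the calculated value.

Now to the other kinds of energy on the same saddle point. Counting zero-point energy, the step has a barrier of 22.9 kcal/mol in electronic energy with zero-point energy above the reactant at its lowest located minimum at ωB97M-V/def2-TZVP//B3LYP-D3(BJ)/def2-SVP in the gas phase. Going from electronic energy to electronic energy with zero-point energy at B3LYP-D3(BJ)/def2-SVP in the gas phase lowers the barrier, counted from the reactant at its lowest located minimum, by 1.7 kcal/mol. Enthalpy gives a barrier of 23.0 kcal/mol in enthalpy above the reactant at its lowest located minimum at ωB97M-V/def2-TZVP//B3LYP-D3(BJ)/def2-SVP in the gas phase.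

The next number is the full thermodynamic cost of reaching the saddle point, the one that a rate depends on. Here the step shows a barrier of 22.7 kcal/mol in free energy (harmonic, 1 atm) above the reactant at its lowest located minimum at ωB97M-V/def2-TZVP//B3LYP-D3(BJ)/def2-SVP in the gas phase. Going from electronic energy to free energy (harmonic, 1 atm) at B3LYP-D3(BJ)/def2-SVP in the gas phase lowers the barrier, counted from the reactant at its lowest located minimum, by 2.0 kcal/mol. A different treatment of the low modes gives a barrier of 22.8 kcal/mol in free energy (low modes after Grimme, 1 atm) above the reactant at its lowest located minimum at ωB97M-V/def2-TZVP//B3LYP-D3(BJ)/def2-SVP in the gas phase. The standard state comes next, with a barrier of 22.7 kcal/mol in free energy (harmonic, 1 M) above the reactant at its lowest located minimum at ωB97M-V/def2-TZVP//B3LYP-D3(BJ)/def2-SVP in the gas phase, and for the low-mode treatment a barrier of 22.8 kcal/mol in free energy (low modes after Grimme, 1 M) above the reactant at its lowest located minimum at ωB97M-V/def2-TZVP//B3LYP-D3(BJ)/def2-SVP in the gas phase.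

There is also a second zero to count from, at the foot of the path itself, and there the climb is a barrier of 24.7 kcal/mol in electronic energy above the minimum at the reactant end of the path at ωB97M-V/def2-TZVP//B3LYP-D3(BJ)/def2-SVP in the gas phase.

Where does the step lead? The path ends with a reaction energy of 7.7 kcal/mol in electronic energy between the minima at the two ends of the path at ωB97M-V/def2-TZVP//B3LYP-D3(BJ)/def2-SVP in the gas phase. The step also carries a reaction energy of 6.3 kcal/mol in electronic energy between the minima at the two ends of the path at B3LYP-D3(BJ)/def2-SVP in the gas phase. The two sides show a reaction energy of 7.7 kcal/mol in electronic energy between the separate, relaxed molecules of the two sides at ωB97M-V/def2-TZVP//B3LYP-D3(BJ)/def2-SVP in the gas phase. The blind forecast of 2.0 kcal/mol for the reaction energy in electronic energy between the separate, relaxed molecules of the two sides at ωB97M-V/def2-TZVP//B3LYP-D3(BJ)/def2-SVP in the gas phase lies 5.7 kcal/mol under the calculated value.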